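Groups on the reacting atoms first, as drawn: `C/[N+:5]([CH2-:3])=[CH:1]\C#N.CN(C)[CH:2]=[CH2:7]>>CN(C)[C@@H:2]1[CH2:3][N:5](C)[C@H:1](C#N)[CH2:7]1`. As drawn, from left to right, this step is a 1,3-dipolar cycloaddition of an azomethine ylide to an alkene. The ylide is a chain of three atoms: C3 is a methylene carbon with the formal negative charge; it is bonded to N5, which has a methyl group and the formal positive charge; and N5 is double-bonded to C1, which has one hydrogen and the cyano group. The alkene has C7 as its unsubstituted methylene end, and C2 has one hydrogen and the dimethylamino group. Two bonds form. C1-C7 joins the cyano-bearing carbon to the methylene end of the alkene, and C3-C2 joins the methylene carbon of the ylide to the carbon holding the dimethylamino group. C7-C2 drops to a single bond, and so does C1-N5. The product is a five-membered ring of four carbons and N5, with no formal charge left on any atom. N5 keeps its methyl group as a neutral ring nitrogen. C1 and C2 are stereocentres in the product as drawn, and C3 and C7 are ring methylene groups. As its zero a barrier has the separated molecules; no structure was relaxed in a solvent model: each such model acts on the gas-phase geometries as they are; every barrier here is an electronic energy at B3LYP-D3(BJ)/def2-SVP. From the gas phase to a conductor-like polarizable continuum model of acetonitrile this step's barrier goes from 4.7 kcal/mol to 8.7 kcal/mol, and the shift is +4.0 kcal/mol. Taking the 112 counted steps of the class together, the median shift of the barrier is +2.4 kcal/mol; eight of ten lie between +1.7 kcal/mol and +3.5 kcal/mol; this step, itself counted, lies above that span. Should a further step of the class come up, add 2.4 kcal/mol to its barrier in the gas phase to estimate the one in the conductor-like model of acetonitrile, plus or minus 1.1 kcal/mol, the span's greatest distance from the median; that margin is on the change of medium alone. On the present step 4.7 kcal/mol plus 2.4 kcal/mol comes out at 7.1 kcal/mol, while the conductor-like model of acetonitrile gives 8.7 kcal/mol, a distance of 1.6 kcal/mol, outside the margin; with nothing added the gap would be 4.0 kcal/mol.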